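Notes on one swap, kept for later. Start with the drawings. The partner that varies is `[O:6]=[C:9]=[CH:8][C:4](=[O:10])c1cccc(F)c1` in the 3-fluorophenyl member and `[O:6]=[C:9]=[CH:8][C:4](=[O:10])c1c(F)c(F)c(F)c(F)c1F` in the pentafluorophenyl member; the other partner in both is `[CH:3]#[C:5]OC`. In the ketene partner, C4 carries the aryl group and the carbonyl oxygen O10, and C4 is joined through C8 to the ketene carbon C9, which holds O6. In the alkyne, C5 carries the methoxy group and C3 carries a hydrogen. The labelled reaction of the 3-fluorophenyl member is `Fc1cccc([C:4]([CH:8]=[C:9]=[O:6])=[O:10])c1.CO[C:5]#[CH:3]>>CO[c:5]1[o:10][c:4](-c2cccc(F)c2)[cH:8][c:9](=[O:6])[cH:3]1`. Two bonds form, O10-C5 and C9-C3. The drawn product has a six-membered ring. So the one change stands on C4, an atom that gains no bond as drawn, right next to O10, which gains one, with C8 between it and C9. One ring has a single meta fluorine; the other has five fluorines, two of them ortho.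

From the structures, the forecaster pictured the alkyne as the donor and the ketene partner as the acceptor. It reasoned that anything lowering the empty orbital of the ketene partner should lower the barrier. The forecaster judged that five fluorines would withdraw much more strongly than one meta fluorine. It reasoned that this pull should depress that empty orbital. The forecaster expected only a partial effect at the reacting atoms, with the aryl group one atom removed from the forming O10-C5 bond. The forecaster thought the ortho fluorines would twist the ring and weaken conjugation, and that the inductive pull should still act in the favourable direction. The forecaster concluded that the pentafluorophenyl member would have the lower barrier and put a figure on the gap.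

For the energies, unless something else is named, an energy here is an electronic energy at ωB97M-V/def2-TZVP on geometries from B3LYP-D3(BJ)/def2-SVP in the gas phase, and a barrier is counted from the separated molecules. On the direction of the effect: the blind forecast that the pentafluorophenyl member would have the lower barrier holds: the barrier in electronic energy above the separated molecules at ωB97M-V/def2-TZVP//B3LYP-D3(BJ)/def2-SVP in the gas phase for the pentafluorophenyl member, 7.7 kcal/mol, is lower than that for the 3-fluorophenyl member, 9.2 kcal/mol. The blind forecast of 1.5 kcal/mol for the gap by which the pentafluorophenyl member would lie below the other, both barriers taken in electronic energy above the separated molecules at ωB97M-V/def2-TZVP//B3LYP-D3(BJ)/def2-SVP in the gas phase, came out exactly right, which counts as a hit. Member by member, the barrier in electronic energy above the separated molecules at ωB97M-V/def2-TZVP//B3LYP-D3(BJ)/def2-SVP in the gas phase of the 3-fluorophenyl member lies 1.5 kcal/mol above that of the pentafluorophenyl member.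

Now the transition state of each member, one bond at a time. The bond orders are of Wiberg's kind, in the IAO basis and the charges are IAO charges, at B3LYP-D3(BJ)/def2-SVP. The transition state is early in both members. The group on C4 stands next to O10. The next thing to look at is that atom, the oxygen end of O10-C5. For O10, the charge on O10 at the transition state of the 3-fluorophenyl member, -0.50 e, is more negative than that at the transition state of the pentafluorophenyl member, -0.47 e.

Which of the two forming bonds has come further in each member? At the transition state of the 3-fluorophenyl member, C9-C3 is further along than O10-C5, and at the transition state of the pentafluorophenyl member, O10-C5 is less advanced than C9-C3. For the other reacting atoms and the progress of the bonds, the two members are about the same in the mean share of their change in bond order that the two forming bonds have made, the charge on C9, the charge on C5, the charge on C3 and the synchronicity, all at the transition state.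

Now the far end of the step, the two products. The reaction energy in electronic energy between the separate, relaxed molecules of the two sides at ωB97M-V/def2-TZVP//B3LYP-D3(BJ)/def2-SVP in the gas phase for the pentafluorophenyl member, -71.3 kcal/mol, and that for the 3-fluorophenyl member, -71.0 kcal/mol, are about the same.

One more comparison of barriers closes these notes: the barrier in electronic energy above the separated molecules at B3LYP-D3(BJ)/def2-SVP in the gas phase for the 3-fluorophenyl member, 2.8 kcal/mol, is higher than that for the pentafluorophenyl member, 1.2 kcal/mol.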